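How high is the barrier for this step, in which a rhodium centre takes a ring carbon from its hydrogen? The drawing comes first.

`[Rh+2:4]<-1<-2<-3<-4(<-[n:6]5c6c(ncc5-c5cnn([cH:1]5)C)nnn6Cc5ccc6c(c5)CCO6)([O:5]C(C)=[O:3])<-[cH]5[cH]1[cH]4[cH-]2[cH]35>>[Rh+2:4]<-1<-2<-3<-4<-5(<-[O:5]=C([OH:3])C)(<-[cH]6[cH]4[cH]1[cH]2[cH-]36)[c:1]1n(ncc1-c1cnc2nnn(Cc3ccc4c(CCO4)c3)c2[n:6]15)C`

The change drawn is a metalation of an aromatic carbon by rhodium, with the proton passed to a bound carboxylate. As drawn, Rh4-C1 and H1-O3 form, and C1-H1 breaks. The coordinates and energies were produced by OrbMol v2, which is a neural network potential. The ligands on Rh4 at the start include cyclopentadienyl and acetate. The acetate holds Rh4 through O5 and leaves O3 unbound. The third ligand holds Rh4 through N6, which lies in a six-membered ring with a second ring nitrogen. That ring is fused to a five-membered ring of carbon and three nitrogens, and a benzyl group on this ring carries a fused oxygen ring. The carbon beside N6 bears a pyrazole ring, with a methyl group on one nitrogen, and C1 lies next to that nitrogen and carries H1.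

The drawing leaves several questions open. How far does C1 stand from Rh4 at the outset? At the start C1 touches Rh4, though no bond is drawn. What charge does the whole carry? The whole is a cation with one charge, computed without a counterion. Does the barrier include opening the acetate ring? Opening the carboxylate chelate comes before this step and is not in the barrier. Do the energies carry the vibration of the travelling hydrogen? Zero-point energy is missing from the electronic energies, while a hydrogen moves in this step.

The three points now give the shape, beginning with the bonds that change. Rh4-C1 is 2.53 Å at the start, 2.20 Å in the transition structure and 2.01 Å at the end. C1-H1 goes from 1.08 Å at the start to 1.29 Å in the transition structure. H1-O3 is 1.33 Å in the transition state and 0.98 Å at the end. The angle C1-H1-O3 is 176° at the saddle point. The bonds that remain on the metal come next. Rh4-O5 goes from 2.04 Å at the start to 2.07 Å in the transition state and to 2.14 Å at the end. Rh4-N6 goes from 2.15 Å at the start to 2.16 Å in the transition structure and to 2.16 Å at the end. At the saddle point the angle O5-Rh4-C1 comes to 97°. The angle N6-Rh4-C1 goes from 77° at the saddle to 78° at the end.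

OrbMol v2 aims to copy ωB97M-V/def2-TZVPD; a small network trained at this level on similar steps corrected the electronic energies. The opening question can now be answered from those corrected values. Barriers start from the starting form, in gas-phase electronic energy. The path passes through a saddle point 9.2 kcal/mol above the start. A single starting conformer lies behind the barrier. The step ends 6.8 kcal/mol below its start, which leaves an activation barrier of 16.0 kcal/mol for the way back.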